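`F[C:5]([CH:3]=[CH2:7])=[CH2:9].FC[CH:6]=[O:1]`

A fluorine sits on C5 of the diene `C=CC(=C)F`, and a second fluorine sits on the carbon next to the aldehyde carbon C6 of `O=CCF`. The reaction as drawn is `F[C:5]([CH:3]=[CH2:7])=[CH2:9].FC[CH:6]=[O:1]>>FC[C@@H:6]1[CH2:9][C:5](F)=[CH:3][CH2:7][O:1]1`: C9-C6 and C7-O1 form, C6-O1, C5-C9 and C3-C7 drop to single bonds, and C5-C3 rises to a double bond. The product `FC[C@@H:6]1[CH2:9][C:5](F)=[CH:3][CH2:7][O:1]1` holds a six-membered ring. The one change is made on the aldehyde: in `CN(C)C(=O)C[CH:6]=[O:1]` a dimethylcarbamoyl group replaces that second fluorine, and the product is `CN(C)C(=O)C[C@@H:6]1[CH2:9][C:5](F)=[CH:3][CH2:7][O:1]1`. The carbon bearing the varied group gains and loses no bond, and it stands next to C6, an atom that gains one.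

The forecaster reasoned that the barrier would fall as the carbonyl became a better electrophile. It expected a fluorine on the neighbouring carbon to pull strongly on the carbonyl by induction. It expected the dimethylcarbamoyl group to pull as well, but that pull should reach the aldehyde carbon weakened by the nitrogen lone pair and the intervening methylene. The forecaster judged that contact between the amide and the diene would count for less than the direct pull of fluorine. The forecaster concluded that the fluoro member would have the lower barrier, and it guessed the size of the gap.

Unless something else is named, barriers are counted from the separated molecules and given in electronic energy, in the gas phase, at ωB97M-V/def2-TZVP//B3LYP-D3(BJ)/def2-SVP. Now the order of the two barriers: the blind forecast that the fluoro member would have the lower barrier holds: the barrier in electronic energy above the separated molecules at ωB97M-V/def2-TZVP//B3LYP-D3(BJ)/def2-SVP in the gas phase for the dimethylcarbamoyl member, 23.3 kcal/mol, is higher than that for the fluoro member, 20.9 kcal/mol. The blind forecast of 1.5 kcal/mol for the gap by which the fluoro member would lie below the other, both barriers taken in electronic energy above the separated molecules at ωB97M-V/def2-TZVP//B3LYP-D3(BJ)/def2-SVP in the gas phase, came out 0.9 kcal/mol too small, which counts as a hit. In the calculation, the barrier in electronic energy above the separated molecules at ωB97M-V/def2-TZVP//B3LYP-D3(BJ)/def2-SVP in the gas phase of the fluoro member lies 2.4 kcal/mol below that of the dimethylcarbamoyl member.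

The transition state of each member is endo, its reacting atoms forming a ring of six. The varied group stands next to C6. The bond to ask about next is C9-C6, then C7-O1. Bond orders are Wiberg bond orders in the IAO basis, at B3LYP-D3(BJ)/def2-SVP. At the transition state of the fluoro member, C9-C6 is further along than C7-O1, and at the transition state of the dimethylcarbamoyl member, C7-O1 is less advanced than C9-C6. On the two forming bonds, the two members are about the same in the C9-C6 distance, the C7-O1 distance, the share of its change in bond order that C9-C6 has made and the share of its change in bond order that C7-O1 has made, all at the transition state. Along the path, the transition state is central in both members. The step ends at the six-membered ring of each product, and the reaction energy in electronic energy between the separate, relaxed molecules of the two sides at ωB97M-V/def2-TZVP//B3LYP-D3(BJ)/def2-SVP in the gas phase for the dimethylcarbamoyl member, -28.9 kcal/mol, and that for the fluoro member, -29.5 kcal/mol, are about the same. The barrier in electronic energy above the separated molecules at B3LYP-D3(BJ)/def2-SVP in the gas phase for the fluoro member, 15.1 kcal/mol, is lower than that for the dimethylcarbamoyl member, 18.1 kcal/mol.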